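`C/[CH:5]=[CH:7]/[CH:9]=[CH2:6].N#C[C:1]#[C:3]C#N>>C[C@H:5]1[CH:7]=[CH:9][CH2:6][C:1](C#N)=[C:3]1C#N`

`Cl/[CH:5]=[CH:7]/[CH:9]=[CH2:6].N#C[C:1]#[C:3]C#N>>N#C[C:1]1=[C:3](C#N)[C@H:5](Cl)[CH:7]=[CH:9][CH2:6]1`

Read from left to right, both reactions drawn here are of one class: each is a Diels-Alder reaction with an alkyne as the dienophile.

Same in both: the alkyne, with C1 and C3 joined by the triple bond and a cyano group on each of them, and a conjugated diene whose double bonds are C5-C7 and C6-C9, linked through C7-C9. C6 is a plain methylene end. In the methyl member and the chloro member alike, C6-C1 and C5-C3 form: two new bonds, and they close the ring. No bond is drawn as breaking outright. C5-C7 drops to a single bond, C6-C9 drops to a single bond, C7-C9 rises to a double bond, and C1-C3 drops to a double bond. The one group that changes sits on C5, an atom that gains a bond, namely C5-C3: the methyl member has a methyl group there, the chloro member a chlorine atom. Each product is a six-membered ring, running C1, C3, C5, C7, C9, C6, with double bonds at C1-C3 and C7-C9 and a cyano group on each of C1 and C3. C6 is now a ring methylene. C5 is a stereocentre, carrying one hydrogen plus the methyl group or the chlorine atom.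

Either member's barrier starts from the separated molecules; the geometries come from B3LYP-D3(BJ)/def2-SVP for both levels; the kind of energy and the medium stay the same throughout: electronic energy, in the gas phase; at 1.0 kcal/mol or less a gap counts as too close to call.

The barriers at M06-2X/def2-TZVP are 14.0 kcal/mol for the methyl member and 16.7 kcal/mol for the chloro member; between the two lies a gap of 2.7 kcal/mol, the methyl member being the lower.

The methyl member comes to a barrier of 14.4 kcal/mol at ωB97M-V/def2-TZVP, the chloro member to one of 17.1 kcal/mol: the two lie 2.7 kcal/mol apart, and the methyl member has the lower barrier.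

Between M06-2X/def2-TZVP and ωB97M-V/def2-TZVP the two barriers move by +0.4 kcal/mol (the methyl member) and +0.4 kcal/mol (the chloro member); the gap, the chloro member's barrier less the methyl member's, stays at +2.7 kcal/mol: unchanged to the tenth.

With 67 pairs of 89 reactions of this class counted, a single barrier moves by a median of 0.3 kcal/mol, the gap of a pair by a median of 0.2 kcal/mol, signs left aside; eight of ten gaps stay within 0.3 kcal/mol; counted over the 41 pairs whose gap is called at M06-2X/def2-TZVP: the same order at ωB97M-V/def2-TZVP in 39, the other order in none, too close to call in 2; this pair is one of those counted.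

For a further pair of this class, the gap at M06-2X/def2-TZVP carries over to ωB97M-V/def2-TZVP as it is, within 0.3 kcal/mol in eight cases of ten; a barrier by itself moves by 0.3 kcal/mol in the median, more than a gap (0.2 kcal/mol) but less than twice as far; these numbers leave aside how near either level comes to the truth.

Worked on this pair: a move of 0.0 kcal/mol, within the allowance of 0.3 kcal/mol; the methyl member has the lower barrier at M06-2X/def2-TZVP and at ωB97M-V/def2-TZVP alike: the order holds.

How often such an estimate holds was counted on some computed cases of the class; for further cases it may hold less often.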